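`CO/[CH:1]=[CH:8]/[O:7][CH2:9]/[CH:6]=[CH:3]/C>>CO[C@@H:1]([C@@H:3](C)[CH:6]=[CH2:9])[CH:8]=[O:7]`

Drawn, the reactant is an allyl vinyl ether: a crotyl group and a vinyl group bearing a methoxy substituent share one ether oxygen. The product is an aldehyde with a methoxy group next to the carbonyl carbon and a terminal vinyl group. One bond forms, C1-C3, and one breaks, O7-C9. In the calculation the reacting atoms form a six-membered ring at the transition state, of boat shape.

Reactant end of the path, transition state, product end: in that order, the Wiberg orders (IAO basis, at B3LYP-D3(BJ)/def2-SVP) of the bonds that change: C1-C3 0.00, 0.23, 0.95; O7-C9 0.95, 0.32, 0.00; C8-O7 1.05, 1.45, 1.93; C9-C6 1.02, 1.46, 1.98; C1-C8 1.75, 1.41, 0.96; C6-C3 1.92, 1.49, 1.01.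

O7-C9 is the bond from the ether oxygen to the allylic methylene group, and C1-C3 joins the methoxy-bearing vinyl carbon to the methyl-bearing alkene carbon. By the computed orders, of the bonds that form or break, O7-C9, which breaks, has come furthest at the transition state, 67% of its change in bond order, and C1-C3, which forms, least, 24%.

In the mode that belongs to the single imaginary frequency of 295i cm-1 at the transition state, O7-C9 has the largest share of the stretching of the two forming and breaking bonds: 66%.

Atom by atom, the IAO charge, at B3LYP-D3(BJ)/def2-SVP, in e at the reactant end of the path, the transition state, the product end: C1 -0.03, 0.01, 0.05; C8 -0.03, 0.09, 0.25; O7 -0.33, -0.44, -0.37; C9 -0.04, -0.17, -0.29; C6 -0.16, -0.16, -0.13; C3 -0.12, -0.07, -0.11.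

C9 is the methylene carbon attached to the ether oxygen in the reactant and the terminal alkene carbon in the product. For this atom the calculation finds that the largest shift toward negative charge among the labelled atoms on the way to the transition state is C9's: 0.13 e.

C8 is the vinyl carbon bound to the ether oxygen, and it is drawn as the aldehyde carbon in the product. In the computed charges, on the way to the transition state C8 has become more positive by 0.12 e: the largest such shift among the labelled atoms.

Reactant end of the path, transition state, product end: in that order, the sum of the Wiberg orders of the changing bonds that end at one atom: C9 (O7-C9 and C9-C6): 1.97, 1.78, 1.98, the transition state's the lowest of the three; C8 (C8-O7 and C1-C8): 2.80, 2.86, 2.89, all three within 0.10 of each other.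

For the passage of the allyl vinyl ether through the boat-shaped ring the calculation gives a barrier in electronic energy above the reactant at its lowest located minimum at ωB97M-V/def2-TZVP//B3LYP-D3(BJ)/def2-SVP in the gas phase that comes to 33.2 kcal/mol.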